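Look at `C[N:1]([CH3:6])[CH2:4][CH:9]=[O:8]` the way the forecaster did, with nothing but the drawing. The forecaster thought at once of a hydrogen handed round a ring of atoms. You can trace that ring yourself on the drawn structure: H6 sits on the methyl carbon C6, C6 is joined to N1, N1 to C4, C4 to the aldehyde carbon C9, and C9 carries O8. What has to happen to reach `[CH2:6]=[N:1]C` and `[CH2:4]=[CH:9][OH:8]`? O8-H6 forms, C6-H6 breaks, and N1-C4 breaks. In the drawn products N1-C6 rises to a double bond, C4-C9 rises to a double bond, and C9-O8 drops to a single bond.

Now the reasoning toward the numbers. The forecaster argued that the lone pair on nitrogen would push toward C6 as the hydrogen departs. It reasoned that the carbonyl oxygen would act as the acceptor of that hydrogen. With no catalyst at hand, such a fragmentation was expected to be costly. The forecaster reasoned that two strong single bonds would be traded for weaker gains, and it thought that the nitrogen should ease the cost somewhat. For the geometry, the forecaster pictured the hydrogen roughly midway between its two partners. The bond from nitrogen to C4 was expected to be already well stretched. The forecaster judged that the reorganisation of the bonds would be roughly balanced, and it concluded that the transition state should be called central.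

That is the whole of the forecast. What does the optimised saddle point look like? The reacting atoms form a ring of six atoms there, and the path has a single stage. Take the bond to hydrogen on the methyl group to begin with. The optimised minimum has C6-H6 measuring 1.11 Å at the reactant end of the path, and the saddle point has C6-H6 measuring 1.50 Å at the transition state. The forecast of 1.40 Å for C6-H6 is 0.10 Å shorter than the calculated value and counts as a hit. Where is the hydrogen going? The new bond to oxygen stands with O8-H6 measuring 1.13 Å, on its way to O8-H6 measuring 0.99 Å at the product end of the path. At the saddle point, then, the hydrogen lies further toward the oxygen than the roughly midway position the forecaster pictured.

Next, the bond between nitrogen and C4. It starts with N1-C4 measuring 1.44 Å at the reactant end of the path, and at the top of the path you find N1-C4 measuring 1.90 Å at the transition state. On this length, the forecast of 2.05 Å for N1-C4 is 0.15 Å longer than the calculated value and counts as a hit.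

Which motion carries the molecule over the top? The saddle point has a single imaginary frequency of 1044i cm-1. Within that mode, C6-H6 makes up 55% of the stretching of the three forming and breaking bonds in the imaginary mode, and O8-H6 makes up 41% of the stretching of the three forming and breaking bonds in the imaginary mode. For the remaining bond, N1-C4 makes up 4% of the stretching of the three forming and breaking bonds in the imaginary mode.

Lengths alone do not tell you how far a bond has come, so you need a second measure. A word on definitions: the charges are IAO charges and the bond orders are of Wiberg's kind, in the IAO basis, at B3LYP-D3(BJ)/def2-SVP. By that measure, O8-H6 has covered 76% of the way to its product bond order at the transition state, while C6-H6 has covered 65% of the way to its product bond order. For the bond at nitrogen, N1-C4 has covered 50% of the way to its product bond order. The calculation also states that O8-H6 is further along than N1-C4 at the transition state. Over the set, on average the three forming and breaking bonds stand at 64% of their change in bond order at the transition state. As to the place of the saddle point along the path, the blind forecast that the transition state would be central does not hold: the transition state is late.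

How high is the climb? You need the convention before any energy: barriers are counted from the minimum at the reactant end of the path; unless something else is named they are given in electronic energy, in the gas phase, at ωB97M-V/def2-TZVP//B3LYP-D3(BJ)/def2-SVP. The two ends of the path are separated by a 13.9 kcal/mol reaction energy in electronic energy between the minima at the two ends of the path at ωB97M-V/def2-TZVP//B3LYP-D3(BJ)/def2-SVP in the gas phase. The level used for the geometry yields a barrier of 55.6 kcal/mol in electronic energy above the minimum at the reactant end of the path at B3LYP-D3(BJ)/def2-SVP in the gas phase. A second functional on the same geometries returns a barrier of 59.1 kcal/mol in electronic energy above the minimum at the reactant end of the path at M06-2X/def2-TZVP//B3LYP-D3(BJ)/def2-SVP in the gas phase. The reference treatment arrives at a barrier of 61.0 kcal/mol in electronic energy above the minimum at the reactant end of the path at ωB97M-V/def2-TZVP//B3LYP-D3(BJ)/def2-SVP in the gas phase. The blind forecast of 46.0 kcal/mol for the barrier in electronic energy above the minimum at the reactant end of the path at ωB97M-V/def2-TZVP//B3LYP-D3(BJ)/def2-SVP in the gas phase lies 15.0 kcal/mol under the calculated value.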